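The diene `Br[c:1]1[cH:2][cH:4]o[cH:6]1` and the dienophile `CC[CH:9]=[S:5]` are the starting structures on all four paths; what differs is which end meets which, and the shape in which they meet. What has to be known at the outset is where the atoms are. The ring of the diene holds five atoms: C1, C2, C4, C6 and one oxygen, with the oxygen joined to C4 and to C6. C1 carries the bromine, the inner substituent in the names of the paths, and C1 is bonded to C6. The dienophile has C9, which carries the ethyl group, doubly bonded to S5.

One way of joining them is `Br[c:1]1[cH:2][cH:4]o[cH:6]1.CC[CH:9]=[S:5]>>CC[C@@H:9]1[C@H:6]2O[C@H:4]([CH:2]=[C:1]2Br)[S:5]1`. C6-C9 forms and C4-S5 forms, and S5 lands on C4, which has no bond to C1. The other way is `Br[c:1]1[cH:2][cH:4]o[cH:6]1.CC[CH:9]=[S:5]>>CC[C@@H:9]1[C@H:4]2O[C@H:6]([C:1](Br)=[CH:2]2)[S:5]1`. C4-C9 forms and C6-S5 forms, and S5 lands on C6, the neighbour of C1. On the way to each product, C1-C2 rises to a double bond, while C6-C1, C2-C4 and C9-S5 drop to single bonds.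

Each way of joining comes in two shapes, endo and exo, with ethyl as the reference group. The four paths are the endo sulfur opposite inner substituent path, ending in `CC[C@H]1S[C@H]2C=C(Br)[C@@H]1O2`; the endo sulfur near inner substituent path, ending in `CC[C@H]1S[C@@H]2O[C@H]1C=C2Br`; the exo sulfur opposite inner substituent path, ending in `CC[C@@H]1S[C@H]2C=C(Br)[C@@H]1O2`; and the exo sulfur near inner substituent path, ending in `CC[C@H]1S[C@H]2O[C@@H]1C=C2Br`. On every path the reacting atoms form a ring of six atoms at the transition state.

What is open? How far have the new bonds come at each transition state? How high is each barrier above the common zero? Does the place of the sulfur make a difference, or the endo or exo shape?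

Two conventions are needed before any answer. For the bond changes, the bond orders are of Wiberg's kind, in the IAO basis and the charges are IAO charges, at B3LYP-D3(BJ)/def2-SVP. For the energies, unless something else is named, an energy here is an electronic energy at ωB97M-V/def2-TZVP on geometries from B3LYP-D3(BJ)/def2-SVP in the gas phase and a barrier is counted from the separated molecules.

How far has the endo sulfur opposite inner substituent path got at its saddle point? The two forming bonds have made 41% of their change in bond order on average at the transition state of the endo sulfur opposite inner substituent path. The same structure shows a synchronicity of 0.84 at the transition state of the endo sulfur opposite inner substituent path. And the energy? This path has a barrier of 8.8 kcal/mol in electronic energy above the separated molecules at ωB97M-V/def2-TZVP//B3LYP-D3(BJ)/def2-SVP in the gas phase on the endo sulfur opposite inner substituent path.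

Now put S5 on C6 and keep the endo shape. The two forming bonds have made 41% of their change in bond order on average at the transition state of the endo sulfur near inner substituent path, and the structure has a synchronicity of 0.89 at the transition state of the endo sulfur near inner substituent path. This path has a barrier of 9.3 kcal/mol in electronic energy above the separated molecules at ωB97M-V/def2-TZVP//B3LYP-D3(BJ)/def2-SVP in the gas phase on the endo sulfur near inner substituent path.

Next comes the exo shape, with C6-C9 and C4-S5 again as the new bonds. The two forming bonds have made 40% of their change in bond order on average at the transition state of the exo sulfur opposite inner substituent path, beside a synchronicity of 0.81 at the transition state of the exo sulfur opposite inner substituent path. This path comes to a barrier of 8.4 kcal/mol in electronic energy above the separated molecules at ωB97M-V/def2-TZVP//B3LYP-D3(BJ)/def2-SVP in the gas phase on the exo sulfur opposite inner substituent path.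

Then the exo shape with C4-C9 and C6-S5 as the new bonds. The two forming bonds have made 42% of their change in bond order on average at the transition state of the exo sulfur near inner substituent path, and the structure has a synchronicity of 0.90 at the transition state of the exo sulfur near inner substituent path. This path shows a barrier of 9.5 kcal/mol in electronic energy above the separated molecules at ωB97M-V/def2-TZVP//B3LYP-D3(BJ)/def2-SVP in the gas phase on the exo sulfur near inner substituent path.

Where on the way do these saddle points stand? The transition state is central in all four paths.

Can the two paths that make C6-C9 and C4-S5 be told apart by their barriers? The barrier in electronic energy above the separated molecules at ωB97M-V/def2-TZVP//B3LYP-D3(BJ)/def2-SVP in the gas phase of the endo sulfur opposite inner substituent path and that of the exo sulfur opposite inner substituent path lie 0.4 kcal/mol apart, which counts as about the same. The exo sulfur opposite inner substituent path and the endo sulfur opposite inner substituent path lie too close to name a winner.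

What of the exo shape when S5 changes its carbon? From the exo sulfur opposite inner substituent path to the exo sulfur near inner substituent path the barrier in electronic energy above the separated molecules at ωB97M-V/def2-TZVP//B3LYP-D3(BJ)/def2-SVP in the gas phase goes up by 1.1 kcal/mol, from 8.4 kcal/mol to 9.5 kcal/mol. Within the endo shape, the barrier in electronic energy above the separated molecules at ωB97M-V/def2-TZVP//B3LYP-D3(BJ)/def2-SVP in the gas phase on the endo sulfur near inner substituent path, 9.3 kcal/mol, and that on the endo sulfur opposite inner substituent path, 8.8 kcal/mol, are about the same. Across the two shapes, the barrier in electronic energy above the separated molecules at ωB97M-V/def2-TZVP//B3LYP-D3(BJ)/def2-SVP in the gas phase on the endo sulfur opposite inner substituent path, 8.8 kcal/mol, and that on the exo sulfur near inner substituent path, 9.5 kcal/mol, are about the same. The remaining pair needs checking too: the barrier in electronic energy above the separated molecules at ωB97M-V/def2-TZVP//B3LYP-D3(BJ)/def2-SVP in the gas phase on the exo sulfur opposite inner substituent path, 8.4 kcal/mol, and that on the endo sulfur near inner substituent path, 9.3 kcal/mol, are about the same. The series as a whole has a range of 1.1 kcal/mol between the lowest and the highest value of the barrier in electronic energy above the separated molecules at ωB97M-V/def2-TZVP//B3LYP-D3(BJ)/def2-SVP in the gas phase in the series.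

Does S5 carry a different charge when it meets C6 in place of C4? The two endo structures show S5 with a charge of -0.14 e at the transition state of the endo sulfur opposite inner substituent path and S5 with a charge of -0.12 e at the transition state of the endo sulfur near inner substituent path. The two exo structures show S5 with a charge of -0.15 e at the transition state of the exo sulfur opposite inner substituent path and S5 with a charge of -0.12 e at the transition state of the exo sulfur near inner substituent path.

What is left is the products. In rising order of the reaction energy in electronic energy between the separate, relaxed molecules of the two sides at ωB97M-V/def2-TZVP//B3LYP-D3(BJ)/def2-SVP in the gas phase: the exo sulfur opposite inner substituent path, -18.4 kcal/mol, and the exo sulfur near inner substituent path, -18.2 kcal/mol, and the endo sulfur opposite inner substituent path, -18.0 kcal/mol, and the endo sulfur near inner substituent path, -17.9 kcal/mol, about the same.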